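How does this azide on a benzene ring give up its nitrogen, and how high is the climb along the way?

Good question, and the place to begin is the reactant end of the path, with the structures themselves. Here is the whole reaction, with the reacting atoms labelled: `CCCc1ccc[c:4]([C:8](=O)[N:7]=[N+:2]=[N-:6])c1>>CCCc1ccc[c:4]([N:7]=[C:8]=O)c1.[N:2]#[N:6]`. As drawn, from left to right, this step is a Curtius rearrangement.

Read the left side slowly. The ring carbon C4 carries the carbonyl carbon C8, and C8 holds its oxygen by a double bond. From C8 a chain of three nitrogens runs outward: N7 sits on C8, N2 stands in the middle with a formal positive charge, and N6 at the tip bears a formal negative charge. Elsewhere on the ring stands a propyl group, which appears unchanged on the right side, along with the ring itself.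

Now read the right side. C4 is bonded directly to N7, N7 is joined to C8 by a double bond, and C8 keeps its oxygen. N2 and N6 stand apart as a separate molecule of nitrogen, held by a triple bond.

Lay the two sides next to each other and the list of changes is short. The bond C4-N7 forms. The bond C4-C8 breaks. The bond N7-N2 breaks. C8-N7 rises to a double bond, and N2-N6 rises to a triple bond. So the ring carbon trades C8 for N7 as its neighbour, and the two outer nitrogens end up as a molecule of their own.

Three things stay open, and the drawings settle none of them. Where on the path does the transition state lie? How high is it? And do these bonds change together or one after the other?

To answer them, we follow the calculation along the path. What follows is electronic energy at B3LYP-D3(BJ)/def2-SVP in the gas phase wherever nothing else is named, with each barrier counted from the minimum at the reactant end of the path. Bond orders are Wiberg bond orders in the IAO basis.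

Watch three bonds throughout: the one that forms, C4-N7, and the two that break, C4-C8 and N7-N2. We take our first look close to the start of the stretch in which they change. 1% into the stretch of the path in which the bonds change, the electronic energy at B3LYP-D3(BJ)/def2-SVP in the gas phase stands at 16.7 kcal/mol above the minimum at the reactant end of the path; C4-N7 is 2.36 Å long (bond order 0.02), C4-C8 is 1.52 Å long (0.94), N7-N2 is 1.34 Å long (1.33).

Now the top. Where does it come? The transition state comes at 22% of the stretch of the path in which the bonds change, and judged by how far the bond changes have come, the transition state is early. How high is it? The molecule has to cross a barrier of 40.9 kcal/mol in electronic energy above the minimum at the reactant end of the path at B3LYP-D3(BJ)/def2-SVP in the gas phase. Beside it stands a barrier of 31.8 kcal/mol in electronic energy above the minimum at the reactant end of the path at ωB97M-V/def2-TZVP//B3LYP-D3(BJ)/def2-SVP in the gas phase.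

What about the order of events? Along the path the bonds change in one stage. Along the path C4-N7 lags behind N7-N2, and along the path C4-C8 lags behind N7-N2. And at the transition state itself, which bond has come further? At the transition state, N7-N2 is further along than C4-N7, and at the transition state, N7-N2 is further along than C4-C8. Each bond also has its own mark on the stretch. N7-N2 is half changed at 17% of the stretch of the path in which the bonds change, C4-N7 is half changed at 43% of that stretch, and C4-C8 is half changed at 44% of that stretch.

Now look again at the same three bonds, with an eye on the ring carbon C4 and its two neighbours, N7 and C8, and on where N2 stands from N7. 75% into the stretch of the path in which the bonds change, the electronic energy at B3LYP-D3(BJ)/def2-SVP in the gas phase stands at 17.2 kcal/mol below the minimum at the reactant end of the path; C4-N7 is 1.46 Å long (bond order 0.91), C4-C8 is 1.99 Å long (0.11), N7-N2 is 2.56 Å long (0.01).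

At 75% of that stretch the path is not yet at its end: the energy there lies 28.9 kcal/mol above the minimum at the product end of the path. The step has a reaction energy in electronic energy between the minima at the two ends of the path at B3LYP-D3(BJ)/def2-SVP in the gas phase that comes to -46.1 kcal/mol. On the same geometries the more reliable ωB97M-V/def2-TZVP gives this step a reaction energy of -54.1 kcal/mol.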